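In `c1cc([C:2]([CH2:5][O:6][CH:4]=[CH2:3])=[CH2:9])co1` the central carbon C2 carries three things: a furan ring bonded through one of its carbons, the terminal methylene C9 as a double bond, and the methylene C5. C5 is bonded to the ether oxygen O6, and O6 bears a vinyl group made of C4 and the terminal methylene C3. An allyl unit and a vinyl unit are thus joined through one oxygen, and the two free methylene ends, C3 and C9, lie at the termini of a chain of six atoms. In the product `c1cc([C:2](=[CH2:5])[CH2:9][CH2:3][CH:4]=[O:6])co1` these two ends are bonded and the oxygen has left C5. Read bond by bond, C3-C9 forms and O6-C5 breaks. C4-O6 rises to a double bond, which gives the aldehyde group, and C5-C2 rises to a double bond, which gives the new terminal alkene next to the furan ring. C3-C4 drops to a single bond, and C2-C9 drops to a single bond. The furan ring itself stays as drawn on both sides and remains attached to C2.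

At the saddle point the reacting atoms form a ring of six atoms with a chair shape. This saddle point and the minima on both sides of it were optimised at B3LYP-D3(BJ)/def2-SVP in the gas phase; every other level is a single point on those structures. How high is the barrier at each of the levels applied? How does the energy of reaction come out at each of them? By how much does each of the other levels differ from the level of the optimisation?

A convention for the energies is needed at this point: what follows is electronic energy at B3LYP-D3(BJ)/def2-SVP in the gas phase wherever nothing else is named, with each barrier counted from the reactant at its lowest located minimum. For the climb from the vinyl ether to the chair, the barrier in electronic energy above the reactant at its lowest located minimum in the gas phase, always with the saddle point and the minima on both sides as optimised at B3LYP-D3(BJ)/def2-SVP, comes to 28.5 kcal/mol at B3LYP-D3(BJ)/def2-SVP, 26.5 kcal/mol at B3LYP-D3(BJ)/6-31G(d) and 33.7 kcal/mol at M06-2X/def2-TZVP.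

The reaction energies form a separate set. With the level of the optimisation the calculation yields a reaction energy in electronic energy between the separate, relaxed molecules of the two sides at B3LYP-D3(BJ)/def2-SVP in the gas phase that comes to -17.3 kcal/mol. The second basis set brings a reaction energy in electronic energy between the separate, relaxed molecules of the two sides at B3LYP-D3(BJ)/6-31G(d)//B3LYP-D3(BJ)/def2-SVP in the gas phase that comes to -18.2 kcal/mol. The remaining single point has a reaction energy in electronic energy between the separate, relaxed molecules of the two sides at M06-2X/def2-TZVP//B3LYP-D3(BJ)/def2-SVP in the gas phase that comes to -15.5 kcal/mol.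

Now the shifts of the barrier, in the same order of levels. For this saddle point, going from B3LYP-D3(BJ)/def2-SVP to B3LYP-D3(BJ)/6-31G(d)//B3LYP-D3(BJ)/def2-SVP, in electronic energy in the gas phase, lowers the barrier, counted from the reactant at its lowest located minimum, by 2.0 kcal/mol. Likewise, going from B3LYP-D3(BJ)/def2-SVP to M06-2X/def2-TZVP//B3LYP-D3(BJ)/def2-SVP, in electronic energy in the gas phase, raises the barrier, counted from the reactant at its lowest located minimum, by 5.2 kcal/mol.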